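Two bonds have to be made in `FC(F)(F)[C:7]#[N+:8][O-:5].CC[C:6](C(F)F)=[O:4]>>CC[C@@:6]1(C(F)F)[O:5][N:8]=[C:7](C(F)(F)F)[O:4]1`: C7-O4 and O5-C6. C7-N8 drops to a double bond and O4-C6 drops to a single bond, and none of the drawn bonds has to go entirely.

In the nitrile oxide, C7 carries the trifluoromethyl group and is triple-bonded to N8, which bears the formal positive charge. O5 sits on N8 and bears the formal negative charge. In the ketone, C6 carries an ethyl group and a difluoromethyl group and is double-bonded to O4. The two molecules as drawn share no bond. C7 has to find O4, and O5 has to find C6.

The drawn product holds a ring of five atoms: C6, O5, N8, C7 and O4. It carries no formal charges. C7 has three neighbours there: the trifluoromethyl carbon, O4 and N8. C6 has four: the ethyl group, the difluoromethyl group, O4 and O5, and it is a stereocentre.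

As drawn, from left to right, this step is a 1,3-dipolar cycloaddition of a nitrile oxide to a carbonyl group.

Two pairs of atoms are worth following along the path. The setting, unless another is named: electronic energy, B3LYP-D3(BJ)/def2-SVP, the gas phase, with a barrier measured from the complex of the two partners. By bond order is meant the Wiberg bond order in the IAO basis. Take C7 with O4, then O5 with C6. The point at 23% of the stretch of the path in which the bonds change has an electronic energy at B3LYP-D3(BJ)/def2-SVP in the gas phase of 15.4 kcal/mol above the complex of the two partners, with 2.09 Å for C7-O4 (bond order 0.16), 2.33 Å for O5-C6 (0.15).

Where on this stretch does the transition state lie? The transition state lies at 37% of the stretch of the path in which the bonds change. Along the path the bonds change in one stage.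

How high does the transition state stand? The calculation finds a barrier that comes to 17.5 kcal/mol in electronic energy above the complex of the two partners at B3LYP-D3(BJ)/def2-SVP in the gas phase. Beside it stands a barrier that comes to 17.8 kcal/mol in electronic energy above the complex of the two partners at ωB97M-V/def2-TZVP//B3LYP-D3(BJ)/def2-SVP in the gas phase.

How far have the two forming bonds come at the transition state? The two forming bonds have made 29% of their change in bond order at the transition state, on average: by that measure (under 40% early, over 60% late) it is early; where it lies on the way, in per cent of the stretch, is another measure.

What do the distances C7-O4 and O5-C6 look like at that point? The point at 37% of the stretch of the path in which the bonds change has an electronic energy at B3LYP-D3(BJ)/def2-SVP in the gas phase of 17.5 kcal/mol above the complex of the two partners, with 1.93 Å for C7-O4 (bond order 0.32), 2.21 Å for O5-C6 (0.25).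

Now back to the same two pairs, C7 with O4 and O5 with C6, with N8 standing between O5 and C7 in the ring that is being made. The point at 96% of that stretch has an energy of -20.8 kcal/mol, with 1.39 Å for C7-O4 (bond order 1.01), 1.59 Å for O5-C6 (0.83). At 96% of that stretch the path is not yet at its end: the energy there lies 8.1 kcal/mol above the minimum at the product end of the path. The step comes out with a reaction energy of -28.9 kcal/mol in electronic energy between the minima at the two ends of the path at B3LYP-D3(BJ)/def2-SVP in the gas phase. With the geometries unchanged, a better level, ωB97M-V/def2-TZVP, gives this step a reaction energy of -38.8 kcal/mol.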